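The forecaster could see the two structures, the bonds that change, the level, the medium and the question put to it. It could see no number from the calculation: no energy, no length, no bond order. The reaction on the page is `COC[N:1]=[N+:7]=[N-:4].c1coc(C[C:3]#[CH:9])n1>>COC[n:1]1[n:7][n:4][cH:9][c:3]1Cc1ncco1`. The step drawn here, read from left to right, is a 1,3-dipolar cycloaddition of an azide to an alkyne. Partner A is `COC[N:1]=[N+:7]=[N-:4]`, which bears N1, N4 and N7, and partner B is `[CH:9]#[C:3]Cc1ncco1`, which bears C3 and C9.

Reading the drawing is simple enough. N1 carries the methoxymethyl group. C3 is the inner alkyne carbon and carries a methylene that leads to the oxazole ring. C9 is the end carbon and keeps its hydrogen. N4 is the far end of the azide, with N7 in the middle. Two bonds form, N1-C3 and N4-C9. The product carries a five-membered ring of three nitrogens and two carbons.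

The forecaster reasoned that both side groups would disturb the reacting parts only weakly. It reasoned that a saturated carbon would insulate each of them. The forecaster judged that the alkyne would be a poorly activated partner. It expected azide and alkyne both to have to bend before their orbitals overlapped well, and it judged the barrier from that.

The forecaster reasoned that N1-C3 would be the harder contact to make. It argued that N1 would be the more nucleophilic azide nitrogen, and that C9 would be the better electrophilic site. It expected N4-C9 to be the shorter bond at the transition state, with N1-C3 slightly longer. It thought the gap should stay small since neither partner should be strongly polarised. The forecaster weighed its barrier against the energy that ring formation should release. It concluded that the transition state should be central.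

Now the saddle point itself, where the calculation has a single imaginary frequency of 434i cm-1. Start with the contact at the substituted nitrogen. The optimised structure has N1-C3 at 2.22 Å at the transition state. The forecast of 2.28 Å for N1-C3 is 0.06 Å longer than the calculated value and counts as a hit. The other contact joins the end nitrogen to the end carbon of the alkyne. Here the structure has N4-C9 at 2.12 Å. The forecast of 2.18 Å for N4-C9 is 0.06 Å longer than the calculated value and counts as a hit.

Next comes the price of reaching that point, and a convention goes with it: unless something else is named, barriers are counted from the separated molecules and given in electronic energy, in the gas phase, at ωB97M-V/def2-TZVP//B3LYP-D3(BJ)/def2-SVP. How high is the climb, method by method? Keeping the structures of the saddle point and of the minima on both sides as B3LYP-D3(BJ)/def2-SVP gave them, the barrier in electronic energy above the separated molecules in the gas phase is 10.5 kcal/mol at B3LYP-D3(BJ)/def2-SVP, 18.1 kcal/mol at B3LYP/6-31G(d), 14.7 kcal/mol at PBE0-D3(BJ)/def2-TZVP, 16.2 kcal/mol at ωB97X-D/6-311+G(d,p) and 17.1 kcal/mol at ωB97M-V/def2-TZVP. The blind forecast of 25.5 kcal/mol for the barrier in electronic energy above the separated molecules at ωB97M-V/def2-TZVP//B3LYP-D3(BJ)/def2-SVP in the gas phase lies 8.4 kcal/mol over the calculated value.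

Where does the energy go? Split the saddle point into its two partners and look at what each one pays. The 18.7 kcal/mol of electronic energy to distort partner A, the 9.1 kcal/mol of electronic energy to distort partner B and the electronic interaction energy of -17.3 kcal/mol between them add up to the barrier of 10.5 kcal/mol in electronic energy above the separated molecules at B3LYP-D3(BJ)/def2-SVP in the gas phase. Side by side, the electronic distortion energy of partner B at B3LYP-D3(BJ)/def2-SVP in the gas phase, 9.1 kcal/mol, is smaller than that of partner A, 18.7 kcal/mol.

What about a continuum around the molecules? Going from the gas phase to a conductor-like polarizable continuum model of acetonitrile at B3LYP-D3(BJ)/def2-SVP, in electronic energy, raises the barrier, counted from the separated molecules, by 2.6 kcal/mol, and going from the gas phase to the SMD (solvation model based on density) continuum model of acetonitrile at B3LYP-D3(BJ)/def2-SVP, in electronic energy, raises the barrier, counted from the separated molecules, by 1.4 kcal/mol. Over the whole step the calculation has a reaction energy of -76.9 kcal/mol between the separate, relaxed molecules of the two sides, in electronic energy at ωB97M-V/def2-TZVP//B3LYP-D3(BJ)/def2-SVP in the gas phase.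

That leaves the shape of the saddle point, and bond orders speak to it: charges are IAO charges and bond orders are Wiberg bond orders in the IAO basis, at B3LYP-D3(BJ)/def2-SVP. The new contacts show N1-C3 with a bond order of 0.27 at the transition state and N4-C9 with a bond order of 0.33. Inside the old azide and alkyne units the calculation has N7-N4 with a bond order of 2.11 and C3-C9 with a bond order of 2.53. For scale, the path ends with N1-C3 at 1.37 Å at the product end of the path and N4-C9 at 1.36 Å. N1-C3 stands at 21% of its change in bond order at the transition state, and N4-C9 stands at 24% of its change in bond order. On average the two forming bonds stand at 23% of their change in bond order. Along the path the bonds change in one stage. On the shape of the saddle point: the blind forecast that the transition state would be central does not hold: the saddle point is early.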